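Which bonds change between the labelled atoms in `COC(OC)[C:2]1=[CH:5][CH2:4][CH2:9]1>>COC(OC)[C:2]([CH:5]=[CH2:4])=[CH2:9]`, and what barrier does the calculation give for this step?

The dimethoxymethyl group sits on C2, one of the two alkene carbons of the reactant `COC(OC)C1=CCC1`. The central carbon of this group bears two methoxy groups and one hydrogen, and the group is the sole substituent on the ring. The step drawn here, read from left to right, is an electrocyclic ring opening of a cyclobutene.

The four ring atoms of the reactant are C2, C5, C4 and C9, so the ring is a four-membered carbocycle. C2 and C5 are joined by the ring double bond. C5 carries one hydrogen, while C2 carries none: its neighbours are C5, C9 and the central carbon of the dimethoxymethyl group. C4 and C9 are both methylene carbons, joined to each other by a single bond, with C4 attached to C5 and C9 attached to C2.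

C4-C9, the ring bond across from the double bond, breaks. It is the one bond lost in this step, and no bond forms between atoms that were unconnected. C4-C5 rises to a double bond, C2-C9 rises to a double bond, and C5-C2 drops to a single bond. No hydrogen moves, and the two methoxy groups and the central carbon bearing them stand outside these changes. The product `[CH2:4]=[CH:5][C:2](=[CH2:9])C(OC)OC` is an open-chain diene with its new double bonds at C4-C5 and C2-C9; C4 and C9 are now methylene ends, and C2 bears the dimethoxymethyl group.

Electronic energies in the gas phase, barriers from the reactant at its lowest located minimum; both levels on geometries from B3LYP-D3(BJ)/def2-SVP. The barrier of this step: 35.8 kcal/mol at B3LYP-D3(BJ)/def2-SVP; 33.8 kcal/mol at B3LYP-D3(BJ)/def2-TZVP; the move, -2.0 kcal/mol. Its class, 208 steps computed alike, has a median of -2.1 kcal/mol for that change, with eight of ten from -2.4 kcal/mol to -1.6 kcal/mol: this step lies inside that span. What to allow for on a next step of this class computed alike: 0.5 kcal/mol around the barrier at B3LYP-D3(BJ)/def2-SVP with the class's median added, as in eight of ten or more of these steps. On this step itself 35.8 kcal/mol with the median added gives 33.7 kcal/mol, 0.1 kcal/mol from the 33.8 kcal/mol at B3LYP-D3(BJ)/def2-TZVP: within that allowance.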